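Let us start by putting the two starting structures on the board: `ON1C[CH:8]=[N:6][N:4]=[CH:10]1` and `C=[C:2]1[C:1](=O)[NH:12][CH:3]1C`. What happens to the left-hand molecule we call the first reaction, and what happens to the right-hand molecule we call the second reaction.

The molecule on the left is a six-membered ring. Going round it we meet a nitrogen that bears a hydroxyl group, then a methylene group, then the four labelled atoms C8, N6, N4 and C10, and from C10 we are back at the hydroxylated nitrogen. C8 and C10 are each a carbon with one hydrogen, and each is drawn with a double bond to its nitrogen neighbour. N6 and N4 are joined by a single bond. So we are looking at two carbon-nitrogen double bonds linked nitrogen to nitrogen and tied into a ring. The whole change reads `ON1C[CH:8]=[N:6][N:4]=[CH:10]1>>ON1C[CH:8]2[N:6]=[N:4][CH:10]12`. One bond is new: C10-C8 forms. Around it the drawn bond orders shift. C10-N4 drops to a single bond, N4-N6 rises to a double bond, and C8-N6 drops to a single bond. No bond breaks. What is there at the end that was not there at the start? We get a bicycle of two four-membered rings that share the new carbon-carbon bond. One ring holds a nitrogen-nitrogen double bond, and the other holds the hydroxylated nitrogen and the methylene group. The hydroxyl group and the methylene group pass through untouched.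

Now the molecule on the right. It is a four-membered ring, a cyclic amide. All of its ring atoms are labelled. C1 is the carbonyl carbon, and C2 bears a methylene group outside the ring through a double bond. C3 bears a methyl group and a hydrogen, and N12 bears a hydrogen and stands between C1 and C3. The whole change reads `C=[C:2]1[C:1](=O)[NH:12][CH:3]1C>>[H]/[N:12]=[CH:3]/C.C=[C:2]=[C:1]=O`. Here C3-C2 breaks and N12-C1 breaks. The other two ring bonds stay and change their drawn order: C1-C2 rises to a double bond, and C3-N12 rises to a double bond. No bond forms. At the end we have two molecules where there was one. The one is `[H]/[N:12]=[CH:3]/C`, an imine with the methyl group on C3 and the hydrogen still on N12. The other is `C=[C:2]=[C:1]=O`, a chain in which the methylene carbon, C2, C1 and the oxygen are joined by three double bonds in a row.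

Where are the two alike, read off the drawings? Each has four labelled atoms, and in each all four bonds among those atoms change. At the transition state the reacting atoms form a ring of four atoms in the first reaction, and likewise in the second reaction. Every hydrogen stays on the atom that carried it. Where are they unlike? The first reaction builds a four-membered ring inside a six-membered one, and the second reaction takes a four-membered ring apart. The labelled atoms are two carbons and two nitrogens on the left, and three carbons and one nitrogen on the right. There is a carbonyl group and a methyl group on the right and none on the left. There is a hydroxyl group on nitrogen on the left and none on the right. On the count of molecules and on hydrogen, the second reaction turns one molecule into two, the first reaction one into one; in neither is a hydrogen among the atoms whose bonds form or break.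

How high is each barrier, and what becomes of it on the way from electronic energy to free energy?

All barriers here stand at ωB97M-V/def2-TZVP on geometries from B3LYP-D3(BJ)/def2-SVP in the gas phase; each barrier is counted from the minimum at the reactant end of the path. Zero-point and thermal terms come from the frequencies at B3LYP-D3(BJ)/def2-SVP, at 298.15 K. The barrier of the first reaction, kind by kind, in kcal/mol: 75.4 (electronic energy), 73.2 (with zero-point energy), 72.8 (enthalpy), 73.6 (free energy, harmonic, 1 atm), 73.6 (free energy, low modes after Grimme, 1 M). For the second reaction, in kcal/mol: 75.5 in electronic energy, 72.3 with zero-point energy, 72.7 as an enthalpy, 71.5 as a free energy (harmonic, 1 atm), 71.7 as a free energy (low modes after Grimme, 1 M).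

What does the zero-point energy do to each? In the calculation, adding zero-point energy moves the second reaction's barrier by -3.2 kcal/mol and the first reaction's by -2.2 kcal/mol: the second reaction's step is the lower by 1.0 kcal/mol. We move on along the row of energies: from enthalpy to free energy (harmonic, 1 atm) the first reaction's barrier shifts by +0.8 kcal/mol and the second reaction's by -1.2 kcal/mol; 2.0 kcal/mol lies between the two steps, and the higher one is the first reaction's.

Where do the two zero-point steps stand among other computed reactions of their sort? We find that -2.2 kcal/mol is the first reaction's zero-point step; the 5,426 computed reactions in which one molecule stays one have a median of -2.2 kcal/mol, with the first tenth at -3.9 kcal/mol and the last at -0.9 kcal/mol: it lies between the two tenths. On the other side of the board, among the 1,593 computed reactions in which one molecule ends as more the zero-point step has a median of -4.2 kcal/mol and its first and last tenth at -6.1 kcal/mol and -2.3 kcal/mol: the second reaction's, -3.2 kcal/mol, lies between these two tenths.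

The fifth kind of energy also changes the standard state; what does that do here? A move of the standard state from 1 atm to 1 M changes neither free-energy barrier: one species goes in and one saddle point comes out in each reaction. Now we set the two ends of the row side by side: in electronic energy the two barriers lie within 1.0 kcal/mol of each other; in free energy (low modes after Grimme, 1 M) the first reaction's is the higher by 1.9 kcal/mol. One thing remains to note on the zero-point step: as in 66 of 100 pairs of this kind, the reaction whose molecule ends as more has the lower zero-point step.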